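In `Cl[C:5]([CH:2]=[CH2:6])=[CH2:1]` a chlorine atom sits on C5, an inner carbon of the four-carbon chain C6, C2, C5, C1, and both ends of that chain are methylene groups. In `C/[CH:3]=[CH:9]/[N+](=O)[O-]` the double bond C3-C9 carries a methyl group on C3 and a nitro group on C9. The product `C[C@@H:3]1[CH2:6][CH:2]=[C:5](Cl)[CH2:1][C@H:9]1[N+](=O)[O-]` is a cyclohexene. Two bonds form: C6-C3 forms and C1-C9 forms. C6-C2 drops to a single bond, C5-C1 drops to a single bond, C3-C9 drops to a single bond, and C2-C5 rises to a double bond. At the transition state, which is endo, the reacting atoms form a ring of six atoms. How high does this saddle point lie, and which number is meant by its barrier? One convention comes first: unless something else is named, an energy here is an electronic energy at ωB97M-V/def2-TZVP on geometries from B3LYP-D3(BJ)/def2-SVP in the gas phase, and a barrier is counted from the separated molecules. The climb then comes out as a 19.1 kcal/mol barrier in electronic energy above the separated molecules at ωB97M-V/def2-TZVP//B3LYP-D3(BJ)/def2-SVP in the gas phase. What does each further kind of energy do to this value? With vibrations in their ground state included, the calculation finds a 21.0 kcal/mol barrier in electronic energy with zero-point energy above the separated molecules at ωB97M-V/def2-TZVP//B3LYP-D3(BJ)/def2-SVP in the gas phase. The enthalpy of activation is the difference in heat content between the transition state and the chosen starting point, thermal energy included. For this step it appears as a 20.1 kcal/mol barrier in enthalpy above the separated molecules at ωB97M-V/def2-TZVP//B3LYP-D3(BJ)/def2-SVP in the gas phase. On the geometry level itself, going from electronic energy to enthalpy at B3LYP-D3(BJ)/def2-SVP in the gas phase moves the barrier, counted from the separated molecules, by 1.0 kcal/mol, which counts as about the same. The next kind of energy yields a 34.7 kcal/mol barrier in free energy (harmonic, 1 atm) above the separated molecules at ωB97M-V/def2-TZVP//B3LYP-D3(BJ)/def2-SVP in the gas phase. A different handling of the soft vibrations leads to a 35.1 kcal/mol barrier in free energy (low modes after Grimme, 1 atm) above the separated molecules at ωB97M-V/def2-TZVP//B3LYP-D3(BJ)/def2-SVP in the gas phase. With the other standard state the computed value is a 33.2 kcal/mol barrier in free energy (low modes after Grimme, 1 M) above the separated molecules at ωB97M-V/def2-TZVP//B3LYP-D3(BJ)/def2-SVP in the gas phase. From where is the count taken? With a second starting point the saddle point stands at a 20.8 kcal/mol barrier in electronic energy above the complex of the two partners at ωB97M-V/def2-TZVP//B3LYP-D3(BJ)/def2-SVP in the gas phase. The corresponding free energy is a 26.1 kcal/mol barrier in free energy (harmonic, 1 atm) above the complex of the two partners at ωB97M-V/def2-TZVP//B3LYP-D3(BJ)/def2-SVP in the gas phase. How far apart do the two zeros lie on the geometry level? There, counted from the complex of the two partners the barrier in electronic energy at B3LYP-D3(BJ)/def2-SVP in the gas phase is 2.6 kcal/mol higher than counted from the separated molecules. One caution: in a basis of this size each partner borrows the other's basis functions once the two are close, which lowers the complex and the transition state by a few kcal/mol against the separated molecules (basis-set superposition).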